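The forecaster could see the drawn structures, the list of bonds that change, and the setting of the calculation; it could see no length, no bond order, no charge and no energy. The reactant is `[H]/N=[C:6]1\[NH:8][C:3]1(C(N)=O)[CH3:1]`, the product `[H]/N=[C:6]([CH3:1])\[C:3](C(N)=O)=[N:8]\[H]`. In the reactant C3, C6 and N8 make up a three-membered ring. C6 bears an exocyclic imine group, and C3 bears the methyl carbon C1 and a carboxamide group. In the product the ring is open and the methyl group stands on C6. Between the two drawings C1-C6 forms, C1-C3 breaks and C6-N8 breaks, while C3-N8 rises to a double bond. The reacting atoms C1, C3, N8 and C6 form a ring of four atoms at the transition state.

The forecaster pictured the step as a shift of the methyl group from one carbon to its neighbour, joined to the opening of the ring. It reasoned that C1 would have to bridge C3 and C6 at the transition state and share its bonding between them. The forecaster judged an alkyl group to be a poor migrator, since the bridging carbon would have neither a lone pair nor a pi system to support such a three-centre bond. The forecaster thought that three features would bring the barrier down again. These were thought to be the energy stored in the small ring, the imine at C6 that could take up the incoming methyl group, and the amide at C3 that could stabilise the growing imine by conjugation. The barrier guessed was the forecaster's balance of these two sides. On the position of the transition state the forecaster argued in two directions. A release of energy was expected to pull the transition state toward the reactant side. The forecaster assumed, against that, that the migrating carbon would need to be well shifted before the ring bond could let go. It concluded that the transition state would be central, and it expected both C1-C6 and C6-N8 to stand well beyond their equilibrium lengths there.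

The RGD1 data set reports no path followed from this saddle point at a DFT level; it assigned the saddle point to this reaction with a trained classifier. The saddle point and the energies are the set's: electronic energies at B3LYP-D3/TZVP in the gas phase, each side as the set optimised it. Ours, at B3LYP-D3(BJ)/def2-SVP on the set's geometries, are the bond orders (Wiberg, IAO basis) and the IAO charges.

The geometry of the saddle point comes first, and the calculation gives C1-C6 at 2.15 Å and C1-C3 at 1.91 Å and C6-N8 at 2.38 Å at the transition state. For the two bonds of the methyl carbon, C1-C3 at the transition state, 1.91 Å, is shorter than C1-C6, 2.15 Å. The bond orders describe the same picture: the calculation gives a C1-C6 bond order of 0.32 at the transition state, a C1-C3 bond order of 0.47 and a C6-N8 bond order of 0.17. For the bond that becomes the new imine it gives a C3-N8 bond order of 1.43. On how far each bond of the methyl carbon has come: C1-C6 has made 31% of its change in bond order, and C1-C3 has made 53% of its change in bond order. For the ring bond, C6-N8 has made 86% of its change in bond order. Among the two breaking bonds, at the transition state, C1-C3 is less advanced than C6-N8. The forecaster's guess that the migrating carbon would be well shifted before the ring bond let go does not hold. Over the whole set, the three forming and breaking bonds have made 57% of their change in bond order on average at the transition state. The charges at the migrating carbon and at the ring nitrogen are given as C1 with a charge of -0.39 e and N8 with a charge of -0.68 e.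

The energies come next. The calculation gives a 65.0 kcal/mol barrier above the reactant. For the step as a whole it gives a -22.3 kcal/mol reaction energy. The back reaction has a reverse barrier above the product that comes to 87.3 kcal/mol.

The verdicts are taken item by item. On the energy of activation: the blind forecast of 38.0 kcal/mol for the barrier came out 27.0 kcal/mol too low. On the position of the saddle point between the two sides: the blind forecast that the transition state would be central holds: the transition state is central. On the forming bond of the methyl carbon: the blind forecast of 2.15 Å for C1-C6 at the transition state came out exactly right, which counts as a hit. On the breaking ring bond: the forecast of 2.05 Å for C6-N8 came out 0.33 Å too short.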